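We put the step on the board, with the substrate and the trifluoromethyl radical on the left: `O1C2c3c(cccc3)C(C=2[C@@]2(C(N[c:5]3c2cc(Br)[cH:8][cH:4]3)=O)C(=C1N)C#N)=O.F[C:2](F)F>>C12=C([C@@]3(C(N[C:5]4C3=CC(Br)=[CH:8][C@H:4]4[C:2](F)(F)F)=O)C(C#N)=C(N)O2)C(=O)c2c1cccc2`

At first sight the forecaster thought the trifluoromethyl radical strongly electrophilic and quite reactive. What happens here is an addition of a small carbon radical to a carbon of a six-membered aromatic ring.

Let us read the drawing together. The new bond is C4-C2. C5 is the ring carbon bonded to the amide nitrogen, and C8 is the other ring neighbour of C4. In the product C4 carries a hydrogen and the trifluoromethyl group, and C5 is drawn as the radical carbon. C5-C4 and C4-C8 each drop to a single bond in the product. The bromine, the cyano group and the amide stay in place on both sides of the arrow.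

Now the reasoning from the structures alone. The forecaster pictured a cyclohexadienyl radical forming, with spin density on C5. The forecaster reasoned that the nitrogen lone pair would enrich C4 and would stabilise the developing radical at C5. It assumed that the bromine would have little effect beyond mild inductive withdrawal. The forecaster judged that a polar match between the electrophilic radical and the ring would leave very little electronic cost. It expected the loss of translational and rotational entropy to dominate the free energy barrier, with two molecules combining at the standard state. The forecaster concluded that this entropy penalty and the slight electronic cost would make up the barrier. It reasoned that a clearly exothermic step of this kind would have an early transition state. The forecaster expected the forming C4-C2 bond to stay long there, well beyond a normal single bond.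

Now to the calculation. The zero is the isolated molecules, with gas-phase free energy (1 atm, 298 K, Grimme's treatment of low modes). A neural network potential named OrbMol v2 produced the energies and structures.

How high is the climb? For this addition to C4 we have a 15.3 kcal/mol barrier. The blind guess of 10.8 kcal/mol for the barrier ended up 4.5 kcal/mol too low. Across the whole step we write down a reaction energy of -12.2 kcal/mol, between the isolated, relaxed molecules of both sides. The barrier belongs to one starting conformer.

Next we go to the board with the bonds at C4. The two ring bonds begin with a C5-C4 length of 1.38 Å at the path's start and a C4-C8 distance of 1.39 Å at the start of the path. The next picture gives C5-C4 at 1.40 Å in the transition structure and a C4-C8 distance of 1.42 Å at the saddle point. The final picture gives C5-C4 at 1.49 Å at the end of the path and a C4-C8 distance of 1.51 Å at the path's product end.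

That leaves the new bond, with C4-C2 of length 1.53 Å in the path's last minimum and a C4-C2 distance of 2.22 Å in the transition state. The forecast of 2.35 Å for C4-C2 ended up 0.13 Å too long. The potential mimics ωB97M-V in def2-TZVPD. The energy of the separated reactants was raised by four tenths of a kcal/mol, a correction fitted to DFT on like steps.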